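What happens in this ring closure, and what does its barrier tell me about a further step of the same class?

Look at the groups around the reacting atoms in `C/[N:6]=[CH:9]/[N-:2][N+:5]#[C:8]c1cc(F)cc(F)c1>>C[n:6]1[cH:9][n:2][n:5][c:8]1-c1cc(F)cc(F)c1`. The step drawn here, read from left to right, is a ring closure of an N-imidoyl nitrile imine to a 4H-1,2,4-triazole.

Take the open chain from one end. A methyl group sits on N6, and N6 is joined to C9 by a double bond. C9 carries one hydrogen and is singly bonded to N2, which holds the formal negative charge. N2 is bonded to N5, which holds the formal positive charge, and N5 is joined to C8 by a triple bond. C8 carries the difluorophenyl group, a benzene ring with fluorine at both positions meta to C8.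

The two ends of the chain are N6 and C8, and the one bond that must form joins them: C8-N6. N2-C9 rises to a double bond. C9-N6 drops to a single bond. C8-N5, triple in the reactant, drops to a double bond. The product has a new five-membered ring built from N6, C9, N2, N5 and C8, and it carries no formal charge; in it N6 bears the methyl group and C8 the difluorophenyl group.

Harmonic frequencies, geometries and energies all come from B3LYP-D3(BJ)/def2-SVP; an ideal gas, 1 atm, 298.15 K; both barriers are heights above the reactant at its lowest located minimum; throughout this class one molecule passes through the saddle point. From electronic to Gibbs free energy a barrier adds three changes: zero-point energy, thermal enthalpy, and entropy times minus the temperature. In free energy the barrier of this step reads 6.4 kcal/mol, in electronic energy 5.9 kcal/mol: they differ by the correction, +0.5 kcal/mol. One molecule keeps its translation and nearly all its rotation: the entropy term alone comes to +1.5 kcal/mol. A median correction of +0.6 kcal/mol comes from 65 counted steps of the class; the range 0.0 kcal/mol to +1.2 kcal/mol covers four of five; the step told here lies inside that range. Expect a further step's barrier in free energy to be its electronic barrier plus 0.6 kcal/mol, with a margin of 0.6 kcal/mol, as in at least four of five counted steps of the class. Tried on this step: 5.9 kcal/mol and 0.6 kcal/mol add up to 6.5 kcal/mol; the calculation gives 6.4 kcal/mol: 0.1 kcal/mol off, inside the margin.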